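`Fc1ccccc1[C@@H:8]([CH3:2])[O:9][CH:6]=[O:7]>>Fc1ccccc1[CH:8]=[CH2:2].[O:9]=[CH:6][OH:7]`

`N#CC[C@@H:8]([CH3:2])[O:9][CH:6]=[O:7]>>N#CC[CH:8]=[CH2:2].[O:9]=[CH:6][OH:7]`

One class holds both reactions shown: taken from left to right as drawn, either one is an ester pyrolysis (syn elimination of an acid from a carboxylic or carbonic ester).

The single change between the two structures is the group on C8: a 2-fluorophenyl ring in the 2-fluorophenyl member, a cyanomethyl group in the cyanomethyl member. The left-hand side of each reaction holds one molecule, a formate ester in which C8 carries that group, a hydrogen, the methyl carbon C2 and the ester oxygen O9. The right-hand side holds two molecules: formic acid and an alkene with its double bond between C2 and C8. In both reactions H2-O7 is a new bond on the right-hand side, whereas H2-C2 and C8-O9 are gone. C2-C8 rises to a double bond, as does O9-C6, and C6-O7 drops to a single bond. On each side, the changed group stands directly on C8, an atom whose bonds change. In the 2-fluorophenyl member a ring carbon is bonded to C8, and the fluorine stands on the neighbouring ring carbon. In the cyanomethyl member a methylene carbon is bonded to C8, and the cyano group stands on that methylene carbon.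

A reaction energy is, for both members, the difference between the separate, relaxed molecules of the two sides, left-hand side subtracted from right-hand side; neither kind of energy has structures of its own: structures and harmonic frequencies are those of B3LYP-D3(BJ)/def2-SVP; the reaction energies compared come from the single level B3LYP-D3(BJ)/def2-SVP, for the gas phase; reaction energies are ranked with their signs, the more negative being the lower, and not ranked at 1.0 kcal/mol or less apart; each free energy is that of ideal gases at 1 atm and 298.15 K; two product molecules have more free motion than the one reactant had, and only the free energy counts that gain of entropy.

The 2-fluorophenyl member has a reaction energy of 19.6 kcal/mol in electronic energy, the cyanomethyl member one of 23.4 kcal/mol; the difference comes to 3.8 kcal/mol, and the lower value belongs to the 2-fluorophenyl member.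

In free energy, 4.8 kcal/mol is computed as the reaction energy of the 2-fluorophenyl member, 8.6 kcal/mol as that of the cyanomethyl member; the two differ by 3.8 kcal/mol, with the 2-fluorophenyl member the lower.

The cyanomethyl member's reaction energy less the 2-fluorophenyl member's equals the energy of an exchange on paper, in which the cyanomethyl member's reaction runs forwards and the 2-fluorophenyl member's backwards.

The step from electronic energy to free energy changes the reaction energy of the 2-fluorophenyl member by -14.8 kcal/mol and that of the cyanomethyl member by -14.8 kcal/mol: the difference stays at +3.8 kcal/mol, the same to the tenth.

For this class the count runs over 156 pairs, which draw on 168 reactions: the median sizes are 14.8 kcal/mol for the shift of a reaction energy and 0.5 kcal/mol for the change of a difference; in eight pairs out of ten the change stays at 1.0 kcal/mol or less; for the 87 pairs that can be ranked in electronic energy, the ranking in free energy is the same in 72, reversed in none and too close to call in 15; that count includes this pair.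

On a further pair from this class, take the difference in free energy to be its value in electronic energy: within 1.0 kcal/mol of that value eight times out of ten; in 72 of the 87 ranked pairs the lower member stays the same; single reaction energies are shifted at least twice as much, 14.8 kcal/mol against 0.5 kcal/mol in the median; whether the harmonic treatment is right in itself, these counts do not say.

The rule holds exactly here: the difference is the same to the tenth at both settings; and the 2-fluorophenyl member keeps the lower reaction energy from electronic energy to free energy.

How often such an estimate holds was counted on some computed cases of the class; for further cases it may hold less often.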